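Which bonds have to be made and broken in `CC[C:2]1(CC)[CH2:5][C:8](=O)[CH2:7]1>>CC[C:2](CC)=[CH2:7].O=[C:8]=[CH2:5]`?

As drawn, from left to right, this step is a [2+2] cycloreversion of a cyclobutanone to a ketene and an alkene.

What is the reactant? It is a four-membered carbon ring, running C2, C5, C8, C7 and back to C2. C8 is the carbonyl carbon, flanked by the methylene groups C5 and C7. C2 stands across the ring from C8 and carries two ethyl groups.

Which ring bonds are lost? C5-C2 breaks and C7-C8 breaks, on opposite sides of the ring, and one molecule becomes two.

What is new in the products? C5-C8 rises to a double bond, and C8 now bears two double bonds, one to oxygen and one to C5. C2-C7 rises to a double bond, which makes C7 a terminal methylene on the diethyl-substituted carbon C2.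

On geometries from B3LYP-D3(BJ)/def2-SVP throughout: electronic energies in the gas phase, with barriers from the reactant at its lowest located minimum.

The barrier of this step: 43.6 kcal/mol at B3LYP-D3(BJ)/def2-SVP; 49.9 kcal/mol at ωB97M-V/def2-TZVP; the move, +6.3 kcal/mol.

The median move among 53 steps of its class computed alike is +6.2 kcal/mol; the middle eight tenths reach from +4.2 kcal/mol to +8.8 kcal/mol: this step lies inside that span.

The class's median added to the barrier at B3LYP-D3(BJ)/def2-SVP estimates the barrier at ωB97M-V/def2-TZVP for a next step computed alike, 2.6 kcal/mol being the allowance: among the steps counted the allowance covered eight of ten or more.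

Before anything is added, this step's two barriers stand 6.3 kcal/mol apart; the class's median added gives a sum of 49.8 kcal/mol, 0.1 kcal/mol away: within the allowance.

This step belongs to the 53 steps counted.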